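Let us start with what is drawn. The reactant `[H]/[N:8]=[N:6]/[CH:2]1CC(C)(C)[C:1]1=O` is a four-membered ring ketone. C1 is the carbonyl carbon, and on one side it is joined to the ring carbon that bears two methyl groups. On the other side stands C2, which carries a hydrogen and the diazene arm: N6 is bonded to C2 and doubly bonded to N8, and N8 carries the hydrogen. The product `CC1(C)C[CH:2]=[N:6][NH:8][C:1]1=O` is a six-membered ring. To get there, N8-C1 forms and C1-C2 breaks. C2-N6 rises to a double bond, and N8-N6 drops to a single bond. The reacting atoms C1, C2, N6 and N8 close a ring of four atoms at the transition state.

What would one expect from the drawings alone? The forecaster pictured the lone pair on N8 attacking the carbonyl carbon, and it reasoned that the electrons of the breaking ring bond would then flow toward N6. It reasoned that bond making should run ahead of bond breaking. The forecaster thought of attack and cleavage as separable events sharing one saddle, so it expected a path in two stages. The forecaster judged the driving force to be large, so the transition state should not lie late, and it expected a central one. For the height, the forecaster weighed the tight ring of four atoms against that pull, and it expected the lone pair on N8 to ease the shift.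

Now we walk along the path, and we need conventions. For the energies, what follows is electronic energy at B3LYP-D3(BJ)/def2-SVP in the gas phase wherever nothing else is named, with each barrier counted from the minimum at the reactant end of the path. For the bonds, bond orders are Wiberg bond orders in the IAO basis.

Where does the saddle stand? The calculation gives this: the transition state lies at 29% of the stretch of the path in which the bonds change. We look at the two bonds to C1 there: 29% into the stretch of the path in which the bonds change, the electronic energy at B3LYP-D3(BJ)/def2-SVP in the gas phase stands at 34.8 kcal/mol above the minimum at the reactant end of the path; N8-C1 is 2.19 Å long (bond order 0.28), C1-C2 is 2.13 Å long (0.33). As the calculation has it, at the transition state, N8-C1 is less advanced than C1-C2. On the position of the saddle: the blind forecast that the transition state would be central holds: judged by how far the bond changes have come, the transition state is central.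

How high is the climb? The calculation gives a barrier of 34.8 kcal/mol in electronic energy above the minimum at the reactant end of the path at B3LYP-D3(BJ)/def2-SVP in the gas phase. On the same geometries the calculation gives a barrier of 37.1 kcal/mol in electronic energy above the minimum at the reactant end of the path at ωB97M-V/def2-TZVP//B3LYP-D3(BJ)/def2-SVP in the gas phase. On the height: the blind forecast of 28.0 kcal/mol for the barrier in electronic energy above the minimum at the reactant end of the path at B3LYP-D3(BJ)/def2-SVP in the gas phase came out 6.8 kcal/mol too low.

Past the saddle we keep our eyes on C1, which sits between its old partner and its new one. In the middle of the stretch the calculation finds the following: 51% into the stretch of the path in which the bonds change, the electronic energy at B3LYP-D3(BJ)/def2-SVP in the gas phase stands at 8.4 kcal/mol above the minimum at the reactant end of the path; N8-C1 is 1.85 Å long (bond order 0.67), C1-C2 is 2.38 Å long (0.06).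

How do the two bonds share out the stretch? For the new bond, N8-C1 is half changed at 45% of the stretch of the path in which the bonds change. For the old ring bond, C1-C2 is half changed at 24% of that stretch. On the sequence: the blind forecast that N8-C1 would change before C1-C2 along the path has the numbers leaning against it: they put C1-C2 ahead, though not by enough on every measure for a firm call. On the shape of the path: the forecast that the path would run in two stages does not hold: the path runs in one stage.

What remains is the product end, where the six-membered ring is to be inspected. There the calculation gives this: 100% into the stretch of the path in which the bonds change, the electronic energy at B3LYP-D3(BJ)/def2-SVP in the gas phase stands at -30.9 kcal/mol above the minimum at the reactant end of the path; N8-C1 is 1.43 Å long (bond order 1.02), C1-C2 is 2.62 Å long (0.01).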